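The question: how does the path run from `[CH2-][N+]#Cc1ccccc1` and `C#CC1OCCO1` to `C1=C(C2OCCO2)CN=C1c1ccccc1`, how high is its barrier, and where does its transition state lie?

At the reactant end of the path no bond joins the two partners of the reaction as drawn, `c1ccc([C:5]#[N+:6][CH2-:3])cc1.C1COC([C:4]#[CH:9])O1>>c1ccc([C:5]2=[N:6][CH2:3][C:4](C3OCCO3)=[CH:9]2)cc1`. In one partner C5 carries the phenyl ring and is triple-bonded to N6, which bears the formal positive charge; N6 is joined to C3, a methylene end with the formal negative charge. In the other, C9 carries a hydrogen, C4 carries the acetal ring, and the two are joined by a triple bond. Two bonds form between the partners: C5-C9 and C3-C4. C5 pairs with C9, the end that carries hydrogen, and C3 pairs with C4, the end that carries the acetal ring. C9-C4, drawn triple on the left, is drawn double on the right. On the right C5 is double-bonded to N6, C3 is a methylene group between N6 and C4, and no formal charge remains. The product has a new ring of five atoms. As drawn, from left to right, this step is a 1,3-dipolar cycloaddition of a nitrile ylide to an alkyne.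

For what comes next, the level is B3LYP-D3(BJ)/def2-SVP in the gas phase and the energies are given in electronic energy, unless something else is named; a barrier is counted from the complex of the two partners. Bond orders are Wiberg bond orders in the IAO basis and charges are IAO charges.

How far apart do C5 and C9 stand at a point on the way up, and C3 and C4? At 25% of the stretch of the path in which the bonds change the electronic energy at B3LYP-D3(BJ)/def2-SVP in the gas phase is 10.7 kcal/mol above the complex of the two partners, with C5-C9 at 2.51 Å (bond order 0.16), C3-C4 at 2.61 Å (0.14).

Where does the transition state lie? The transition state comes at 30% of the stretch of the path in which the bonds change.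

How high does the transition state stand? The calculation gives a barrier in electronic energy above the complex of the two partners at B3LYP-D3(BJ)/def2-SVP in the gas phase that comes to 10.9 kcal/mol. Beside it stands a barrier in electronic energy above the complex of the two partners at ωB97M-V/def2-TZVP//B3LYP-D3(BJ)/def2-SVP in the gas phase that comes to 12.1 kcal/mol.

How far have the bond changes come at that transition state? Judged by how far the bond changes have come at the transition state, 18% on average (under 40% early, over 60% late), the transition state is early; the per cent of the stretch says where it lies on the way, which is another measure. The path has a single stage.

And how do C5-C9 and C3-C4 stand toward the close of the stretch? At 98% of the stretch of the path in which the bonds change the electronic energy at B3LYP-D3(BJ)/def2-SVP in the gas phase is 56.9 kcal/mol below the complex of the two partners, with C5-C9 at 1.69 Å (bond order 0.99), C3-C4 at 1.53 Å (0.99). At 98% of that stretch the path is not yet at its end: the energy there lies 32.2 kcal/mol above the minimum at the product end of the path. For the step the calculation finds a reaction energy in electronic energy between the minima at the two ends of the path at B3LYP-D3(BJ)/def2-SVP in the gas phase that comes to -89.1 kcal/mol.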